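The forecaster could see the two drawn structures, the labelled atoms, the list of bonds that change, and the method and medium for which a barrier was asked. It could see no energy, no optimised geometry and no frequency. The reactant `C[C@H:8]1[CH:5]([CH:2]=O)[C@@H:6]1C` is a three-membered carbon ring made of C5, C6 and C8. C5 bears the formyl group through its carbon C2, while C6 and C8 each bear a methyl group. The product `C[C@@H:8]([CH:2]=O)/[CH:5]=[CH:6]/C` is an open chain in which the formyl carbon C2 sits on C8. The whole change is written `C[C@H:8]1[CH:5]([CH:2]=O)[C@@H:6]1C>>C[C@@H:8]([CH:2]=O)/[CH:5]=[CH:6]/C`. Read off the drawings, C8-C2 forms, C5-C2 breaks and the ring bond C8-C6 breaks. C5-C6 rises to a double bond, drawn trans in the product. The formyl group therefore moves from one ring carbon to its neighbour while the ring opens on the side opposite to C5.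

The forecaster mistakenly reasoned that the migrating carbonyl carbon has no orbital suited to slide across with continuous bonding, when in fact its C=O π system provides one. It expected the step to be expensive because of that supposed lack. The forecaster thought that the carbonyl group would stabilise a developing centre at C2 only modestly, and that the methyl groups would help C8 and C6 as the ring bond stretches. It also expected the opening of the small ring to bring the cost below that of an open-chain shift of the same kind. The forecaster judged the product to be the more stable side, and it thought that this would pull the saddle point somewhat toward the reactant. Balancing these arguments, it guessed a barrier that should lie below homolytic cleavage of the ring yet above an ordinary pericyclic shift. For the geometry, the forecaster pictured C2 bridging C5 and C8, with both breaking bonds expected to be substantially stretched. The forecaster assumed that bond breaking and bond making would be about equally advanced, so it guessed a central position for the transition state.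

The optimised saddle point is a structure in which the reacting atoms form a ring of four atoms, and it carries a single imaginary frequency of 523i cm-1. The question of the geometry starts with the bond that holds the formyl group. In the reactant minimum the calculation has C5-C2 measuring 1.48 Å at the reactant end of the path, and the saddle point shows C5-C2 measuring 1.53 Å at the transition state. On this bond, the forecast of 2.20 Å for C5-C2 came out 0.67 Å too long. The ring bond comes next: the optimised structures give C8-C6 measuring 1.49 Å at the reactant end of the path and C8-C6 measuring 2.21 Å at the transition state. The forecast of 2.10 Å for C8-C6 came out 0.11 Å too short, which counts as a hit. The new bond completes the set, with C8-C2 measuring 1.66 Å and C8-C2 measuring 1.52 Å at the product end of the path.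

How far each bond has come is a matter of bond orders, for which a convention is needed: charges are IAO charges and bond orders are Wiberg bond orders in the IAO basis, at B3LYP-D3(BJ)/def2-SVP. By that count, C8-C2 stands at 73% of its change in bond order at the transition state, C8-C6 stands at 61% of its change in bond order and C5-C2 stands at 18% of its change in bond order. Contrary to the guess that breaking and making would be about equally advanced, the making of C8-C2 is well ahead of the breaking of C5-C2. As for the sequence, along the path C5-C2 lags behind C8-C2, and along the path C5-C2 lags behind C8-C6. The remaining ring bond is found with a C5-C6 bond order of 1.36 at the transition state. The motion at the saddle point can be divided among the same bonds: C8-C2 makes up 60% of the stretching of the three forming and breaking bonds in the imaginary mode, and C5-C2 makes up 10% of the stretching of the three forming and breaking bonds in the imaginary mode. In the computed profile, the path runs in one stage. Over the whole set, on average the three forming and breaking bonds stand at 51% of their change in bond order at the transition state. Concerning the place of the saddle point along the path, the blind forecast that the transition state would be central holds: this is a central transition state.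

What remains is the cost of reaching this structure. The convention for the energies is this: unless something else is named, an energy here is an electronic energy at M06-2X/def2-TZVP on geometries from B3LYP-D3(BJ)/def2-SVP in the gas phase, and a barrier is counted from the minimum at the reactant end of the path. Between its two ends the path has a 0.4 kcal/mol reaction energy in electronic energy between the minima at the two ends of the path at M06-2X/def2-TZVP//B3LYP-D3(BJ)/def2-SVP in the gas phase. For the climb itself, the geometry method alone yields a barrier of 75.7 kcal/mol in electronic energy above the minimum at the reactant end of the path at B3LYP-D3(BJ)/def2-SVP in the gas phase. A second functional on the same geometries leads to a barrier of 75.1 kcal/mol in electronic energy above the minimum at the reactant end of the path at ωB97M-V/def2-TZVP//B3LYP-D3(BJ)/def2-SVP in the gas phase. The reference method arrives at a barrier of 75.1 kcal/mol in electronic energy above the minimum at the reactant end of the path at M06-2X/def2-TZVP//B3LYP-D3(BJ)/def2-SVP in the gas phase. Against this value, the blind forecast of 46.0 kcal/mol for the barrier in electronic energy above the minimum at the reactant end of the path at M06-2X/def2-TZVP//B3LYP-D3(BJ)/def2-SVP in the gas phase came out 29.1 kcal/mol too low.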